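The question: which bonds does the step `CO[C:8]1=[C:9](C)[C@@H:7]2[CH:1]=[CH:5][C@H:10]1[C:11](=O)[O:4]2>>O=[C:11]=[O:4].CO[c:8]1[cH:10][cH:5][cH:1][cH:7][c:9]1C` change, and what stands on each of its sides? The reacting atoms C7 and C10 each carry one hydrogen, C8 next to C10 carries a methoxy group, and C9 next to C7 carries a methyl group. The step drawn here, read from left to right, is a retro-Diels-Alder loss of carbon dioxide from the bicyclic adduct of a 2-pyrone and an alkyne. The reactant `CO[C:8]1=[C:9](C)[C@@H:7]2[CH:1]=[CH:5][C@H:10]1[C:11](=O)[O:4]2` is a bicycle whose bridgeheads C7 and C10 are joined by three bridges of two atoms each: the alkene carbons C1 and C5, the alkene carbons C9 and C8, and the ring ester unit of O4 and C11, with its carbonyl oxygen on C11. C7 is bonded to C1, C9 and O4; C10 is bonded to C5, C8 and C11. The product side holds two separate molecules, carbon dioxide `O=[C:11]=[O:4]` and the substituted benzene `CO[c:8]1[cH:10][cH:5][cH:1][cH:7][c:9]1C`. Two bonds break: C10-C11 and C7-O4. The carbon dioxide consists of C11, O4 and the carbonyl oxygen, and O4-C11 rises to a double bond. The benzene ring consists of C8, C10, C5, C1, C7 and C9. In it C10-C5, C10-C8, C1-C7 and C7-C9, single bonds in the reactant, gain double-bond character, and C5-C1 and C8-C9, double bonds in the reactant, are ring bonds of the benzene. Reaction energies are differences between the separate, relaxed molecules of the two sides; one set of geometries, optimised at B3LYP-D3(BJ)/def2-SVP, serves both levels; the comparison is of electronic energies in the gas phase. This step's reaction energy is -50.0 kcal/mol at B3LYP-D3(BJ)/def2-SVP and -54.9 kcal/mol at B3LYP-D3(BJ)/def2-TZVP: the reaction energy shifts by -4.9 kcal/mol. For this class (367 counted steps), shifts run from -6.1 kcal/mol to -4.8 kcal/mol in eight cases of ten, with a median of -5.2 kcal/mol; this step is among those counted and lies inside that span. With a further step of this class in hand, take 5.2 kcal/mol off the value at B3LYP-D3(BJ)/def2-SVP, and the result estimates that step's reaction energy at B3LYP-D3(BJ)/def2-TZVP, with a margin of 0.9 kcal/mol, that span's farthest reach from its median; the margin tells how well the one level can stand in for the other in this class, not how accurate either is. On this step: -50.0 kcal/mol less 5.2 kcal/mol gives -55.2 kcal/mol; the value computed at B3LYP-D3(BJ)/def2-TZVP is -54.9 kcal/mol; the two values lie 0.3 kcal/mol apart, inside the margin. B3LYP-D3(BJ)/def2-TZVP puts this step's reaction energy too low: on the same geometries ωB97M-V/def2-TZVP gives -46.4 kcal/mol.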